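Two amino groups sit on the drawn carbon-carbon double bond, one at each end of it, and an aldehyde group stands one carbon away from that alkene: `C/[C:6](N)=[C:3](\N)[CH2:9][CH:8]=O>>C[C@@:6](N)([CH:8]=O)[C:3](N)=[CH2:9]`. What is called its class here: steps of two public data sets, computed anew, whose bonds form, break and change in order between the same elements and in the same pattern as this one's.

The reactant is an open chain with no formal charge. C6 carries a methyl group and an amino group and is double-bonded to C3. C3 carries the second amino group and the methylene carbon C9. C9 bears two hydrogens and is bonded to C8, the aldehyde carbon, which bears one hydrogen and a doubly bonded oxygen. In the reactant, C6 and C8 have no bond between them: C3 and C9 separate them along the chain.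

Four bonds change, and all four lie among these same four carbons. C6-C8 forms. C9-C8 breaks. C9-C3 rises to a double bond, and C3-C6 drops to a single bond. The aldehyde group is carried whole from C9 to C6: its carbon-oxygen double bond and its hydrogen stay as drawn. Neither amino group changes its carbon, the methyl group stays on C6, and no hydrogen passes from one atom to another. At the saddle point, C6, C8, C9 and C3 form a ring of four atoms.

The product is again an open chain, now branched. Its alkene is a terminal methylene, with C9 at the end and an amino group on C3. C6 has become a stereocentre, bearing methyl, amino, aldehyde and the alkene carbon C3.

Barriers from the minimum at the reactant end of the path, in electronic energy, in the gas phase, on geometries optimised at B3LYP-D3(BJ)/def2-SVP. This step's barrier is 48.3 kcal/mol at B3LYP/def2-SVP and 48.0 kcal/mol at B3LYP-D3(BJ)/def2-SVP: it moves by -0.3 kcal/mol. Its class, 808 steps computed alike, has a median of -0.4 kcal/mol for that change, with eight of ten from -1.4 kcal/mol to +0.4 kcal/mol: this step lies inside that span. Between B3LYP/def2-SVP and B3LYP-D3(BJ)/def2-SVP the class's median move is small, -0.4 kcal/mol: on a next step of this class computed alike it is the allowance that counts: 1.0 kcal/mol around the barrier at B3LYP/def2-SVP with the median added, as in eight of ten or more of these steps. On this step itself 48.3 kcal/mol with the median added gives 47.9 kcal/mol, 0.1 kcal/mol from the 48.0 kcal/mol at B3LYP-D3(BJ)/def2-SVP: within that allowance; without the median added the miss is 0.3 kcal/mol; this step is itself among the 808 steps counted.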